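A: In `CC(C)[C:3]#[N+:10][C-:6](C)[CH:7]=[C:2](C)[CH3:5]>>CC(C)/[CH:3]=[N:10]/[C:6](C)=[CH:7]\[C:2](C)=[CH2:5]`, H5-C3 has to form and H5-C5 has to break.

B: What kind of step is that, with H5 moving between those two carbons?

A: As drawn, from left to right, this step is a [1,6] shift of hydrogen from a methyl group, cis to the dipole on the far carbon of the vinyl group, to the nitrile carbon of a C-vinyl nitrile ylide, giving a 2-azatriene.

B: What sits on the reacting atoms?

A: C5 is a methyl carbon on C2, and C2 bears a second methyl group. C3 carries an isopropyl group and is bonded to N10. C6 bears a methyl group and stands between N10 and C7.

B: And the chain between the two ends, as drawn?

A: C5-C2 rises to a double bond, C2-C7 drops to a single bond, C7-C6 rises to a double bond, and C3-N10 drops from a triple to a double bond. The formal charges on N10 and C6 are gone in the product.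

B: Then the questions are open. How long are the two bonds to H5 at the saddle point? Has one of them moved further than the other? Does the charge on H5 change in transit? How high is the climb, and where does the step end?

A: Take the ends of the path: the optimised structures have H5-C5 measuring 1.11 Å at the reactant end of the path and H5-C3 measuring 1.11 Å at the product end of the path. At the saddle point, H5-C5 at the transition state, 1.31 Å, is shorter than H5-C3, 1.42 Å.

B: How far has each bond come in its order?

A: For this, the bond orders are of Wiberg's kind, in the IAO basis and the charges are IAO charges, at B3LYP-D3(BJ)/def2-SVP. The calculation finds H5-C3 with a bond order of 0.40 at the transition state and H5-C5 with a bond order of 0.52. H5-C3 stands at 44% of its change in bond order, and H5-C5 stands at 45% of its change in bond order. At the transition state, H5-C5 and H5-C3 are about equally far along, with a synchronicity of 0.99 at the transition state.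

B: And along the chain?

A: The same structure has C5-C2 with a bond order of 1.25 at the transition state, C2-C7 with a bond order of 1.53 and C7-C6 with a bond order of 1.27. Next to the nitrogen stands C6-N10 with a bond order of 1.41.

B: Where does this point lie between reactant and product?

A: The saddle point is central, and the path runs in one stage.

B: What charge does the moving hydrogen carry?

A: The migrating atom has H5 with a charge of 0.13 e at the reactant end of the path and then H5 with a charge of 0.12 e at the transition state. At the receiving carbon, the computed values are C3 with a charge of -0.08 e at the reactant end of the path and then C3 with a charge of 0.01 e at the transition state.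

B: How high is the climb?

A: Here, energies are given in electronic energy at ωB97M-V/def2-TZVP//B3LYP-D3(BJ)/def2-SVP in the gas phase and a barrier is counted from the reactant at its lowest located minimum, unless something else is named. The step has a 14.0 kcal/mol barrier above the reactant at its lowest located minimum, in electronic energy at ωB97M-V/def2-TZVP//B3LYP-D3(BJ)/def2-SVP in the gas phase.

B: And where does it end?

A: The step ends with a reaction energy that comes to -26.0 kcal/mol between the reactant and the product, each at its lowest located minimum, in electronic energy at ωB97M-V/def2-TZVP//B3LYP-D3(BJ)/def2-SVP in the gas phase.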